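What stays the same on both sides of this step: the benzene ring with its carboxylic acid, the sulfur atom next door to that acid, the methylene bridge running out to the triazole, and the triazole itself. Here is the whole thing: `O=C(O)c1ccccc1SCc1nn[n:5]([CH:2]2[CH2:4][CH2:6][CH2:8][CH2:3][CH2:7]2)[cH:1]1`. The action sits at the far end of the molecule, in the saturated ring hanging off the triazole. No bond forms or breaks: this is a cyclohexane ring leaving its chair. The ring atoms run C2-C4-C6-C8-C3-C7 and come back to C2. C2 is the branch point: it holds a hydrogen and the bond to N5 of the triazole, and the other ring atoms are plain methylene groups. Behind both energies and geometries stands OrbMol v2, a neural network potential. Around N5, the neighbours are C1, which bears a hydrogen, and an unlabelled ring nitrogen on the other side. These flank the N5-C2 bond, and the arm with the benzene ring leaves from the far side of the triazole.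

The drawing leaves several things open. Where does N5 stand on the ring at the start? What shape does the ring end in? How far does the puckering go at the saddle point? Does the triazole hold still on its N5-C2 bond while the ring moves? And what does the trip cost?

N5 on C2 is axial in the starting chair. A flag to keep in mind before reading any energies: a chair with an axial group need not be the lower of the ring's two chairs. A chair stands at the start and a twist-boat at the end. The ring's puckering amplitude reads 0.58 Å at the saddle point, against 0.56 Å in the chair and 0.78 Å in the twist-boat. A turn about N5-C2 comes with the motion.

Now the energies, starting with where they come from. The potential was fitted to ωB97M-V with def2-TZVPD. Next, the reference point. Values are gas-phase electronic energy, counted from the first minimum. The path starts with a climb of 11.4 kcal/mol to the saddle point. The path was followed from a single starting conformer. The twist-boat sits behind a return barrier of 5.8 kcal/mol. Counted from the start, the final form is 5.6 kcal/mol higher. Last caveat for these notes. Other ways out of this chair, and the other chair, were not computed.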